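Where do the two transferring hydrogens sit at the transition state of the step on our board, and how high is its barrier? Here is the step as drawn: `O(CC(F)(F)F)[C@](CC1c2cc(ccc2/C(=C/c2cc3ccccc3cc2)C=1)F)([NH2+:7]CCC)[O-:4].[nH:3]1[c:2](=[O:1])cccc1>>c1c2c(cc(cc2)/C=C2/c3c(C(=C2)C[C@@]([OH:4])(OCC(F)(F)F)[NH:7]CCC)cc(cc3)F)ccc1.c1[n:3][c:2]([OH:1])ccc1`

The step is a proton relay by way of 2-pyridone that turns a zwitterionic tetrahedral adduct into the neutral one.

Let us read the left side. In the substrate, N7 carries a propyl group and H7 and bears the positive formal charge. Its neighbouring carbon holds O4, which bears the negative formal charge, along with the trifluoroethoxy group and a methylene link to the fluorinated ring system. In the pyridone, N3 carries H3, and C2 next to it carries O1 as a carbonyl oxygen.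

Now the right side. O4 bears the former H3, N7 is neutral, O1 bears the former H7, and N3 carries no hydrogen. Two bonds form, O4-H3 and H7-O1. Two break, N7-H7 and N3-H3. O1-C2 falls to a single bond.

So we have two questions for the transition state. Is H3 nearer N3 or O4? Is H7 nearer N7 or O1?

The reactants have N7-H7 measuring 1.05 Å at the reactant end and N3-H3 measuring 1.05 Å at the start of the path. Turning to the transition state, N3-H3 at the saddle, 1.37 Å, is longer than N7-H7, 1.11 Å. On the forming side, O4-H3 at the saddle point, 1.13 Å, is shorter than H7-O1, 1.47 Å. In the products we find O4-H3 at 0.99 Å at the path's product end and H7-O1 measuring 0.99 Å at the end of the path.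

Back at the saddle point, what bond orders go with these lengths? Here, Wiberg bond orders were computed with GFN2-xTB. Around H3, the optimised structure has an N3-H3 bond order of 0.34 in the transition structure beside an O4-H3 bond order of 0.53. Around H7, we see an N7-H7 bond order of 0.67 beside an H7-O1 bond order of 0.21. The ring's carbon-oxygen bond shows an O1-C2 bond order of 1.37.

How high is this saddle point, then? A neural network potential named OrbMol v2 yielded energies and geometries. As for the heights, counting starts at the path's first minimum, with gas-phase electronic energy, except where stated; in that minimum the molecules lie together as a single complex. The calculation gives the step a 4.7 kcal/mol barrier. And where does the step finish? We have a reaction energy that comes to -2.6 kcal/mol from one end of the path to the other, with the products together as one complex. The path began from one initial conformer. The potential mimics ωB97M-V with def2-TZVPD. A correction fitted to DFT on similar steps lowered the energy of the saddle point by three tenths of a kcal/mol.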